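The bonds to be made and broken in `C/[N:3]=[C:4](/N)[N:6]=[C:2](C)C>>C[N:3]1[C:2](C)(C)[N:6]=[C:4]1N` all lie among C2, N3, C4 and N6. What is called its class here: steps of two public data sets, computed anew, whose bonds form, break and change in order between the same elements and in the same pattern as this one's. The reactant is an open chain in which two carbon-nitrogen double bonds are joined through a carbon-nitrogen single bond: N3 is double-bonded to C4, C4 is singly bonded to N6, and N6 is double-bonded to C2. The ends of this chain are N3 and C2, and they share no bond in the reactant. N3 carries a methyl group as its second neighbour. C4 carries an amino group as its third neighbour. N6 has no substituent of its own; its two neighbours are C4 and C2. C2 carries two methyl groups and no hydrogen. No atom bears a formal charge, and reactant and product are each one molecule: nothing is added or lost. C2-N3 forms, and it is the one new bond of the step. No bond breaks outright; the other three changes are changes of order. C2-N6 drops to a single bond. C4-N3 drops to a single bond. C4-N6 rises to a double bond. No hydrogen changes place, and the methyl groups and the amino group stay on the atoms that carry them. What is new in the product is a four-membered ring holding the nitrogens N3 and N6 and the carbons C2 and C4; C2 is now a saturated ring carbon, and N3 a ring nitrogen with three single bonds. On geometries from B3LYP-D3(BJ)/def2-SVP throughout: electronic energies in the gas phase, with barriers from the minimum at the reactant end of the path. This step's barrier reads 47.8 kcal/mol at B3LYP/def2-SVP and 47.5 kcal/mol at B3LYP-D3(BJ)/def2-SVP, a move by -0.3 kcal/mol. Over 33 steps of the class, computed alike, that change has a median of -0.2 kcal/mol; its middle eight tenths run from -0.5 kcal/mol to +0.1 kcal/mol: this step lies inside that span. A small median move, -0.2 kcal/mol: what counts on a next step of this class computed alike is the allowance, 0.3 kcal/mol around the barrier at B3LYP/def2-SVP with the median added: it held in eight of ten or more of these steps. On this step itself 47.8 kcal/mol with the median added gives 47.6 kcal/mol, 0.1 kcal/mol from the 47.5 kcal/mol at B3LYP-D3(BJ)/def2-SVP: within that allowance; without the median added the miss is 0.3 kcal/mol; this step is itself among the 33 steps counted.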